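The ring of atoms in which the bonds change has five atoms at the saddle point of this reaction: `Clc1ccc([CH:9]=[N+:7]=[N-:2])cc1.CC(=O)[C:3]#[CH:6]>>CC(=O)[C:3]1=[CH:6][N:2]=[N:7][C@@H:9]1c1ccc(Cl)cc1`. As drawn, from left to right, this step is a 1,3-dipolar cycloaddition of a diazo compound to an alkyne. Which five atoms do you find? C9, N7 and N2 belong to the diazo compound `[N-]=[N+]=Cc1ccc(Cl)cc1`, and C3 and C6 belong to the alkyne `C#CC(C)=O`.

Take the diazo compound. C9 carries one hydrogen and an aromatic ring with chlorine at the para position, and it is doubly bonded to N7. N7 bears a formal positive charge. N2, the terminal nitrogen, bears a formal negative charge, and N7 and N2 are joined by a double bond as drawn.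

And the alkyne? You see C3 and C6 joined by a triple bond. C6 is the terminal carbon and carries one hydrogen. C3 carries an acetyl group.

Which bonds must form? Two: C9-C3 and N2-C6. C9-C3 joins the diazo carbon to the alkyne carbon that bears the acetyl group, and N2-C6 joins the terminal nitrogen to the alkyne carbon that bears hydrogen. What becomes of the bonds already there? C9-N7 drops to a single bond. C3-C6, a triple bond in the alkyne, is a double bond in the product. N2-N7 is drawn double on both sides of the arrow.

What is new in the product? A ring closes through C3, C6, N2, N7 and C9, and both formal charges are gone. C9 now bears hydrogen, the chlorinated aromatic ring, N7 and C3, and it is drawn as a stereocentre.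

In this class two molecules meet at the saddle point; level, geometries and harmonic frequencies: B3LYP-D3(BJ)/def2-SVP, gas phase; both barriers count from the separated molecules. The energy that vibrations keep at absolute zero, the zero-point energy, differs between starting point and saddle point: that difference is added. 6.1 kcal/mol in electronic energy, 7.1 kcal/mol with zero-point energy: a correction of +1.0 kcal/mol. Over 227 counted reactions of the class: a median of +0.8 kcal/mol, +0.5 kcal/mol to +1.2 kcal/mol for four in five. What to try on a further reaction of the class: add 0.8 kcal/mol, allow a margin of 0.4 kcal/mol; at least four cases in five stayed inside that. 6.1 kcal/mol plus 0.8 kcal/mol makes 6.9 kcal/mol; computed: 7.1 kcal/mol; the gap, 0.2 kcal/mol, lies inside the margin.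

How often such an estimate holds was counted on some computed cases of the class; for further cases it may hold less often.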